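What does it cost to make the one new carbon-carbon bond in the step `COC(=O)[C@@H](NC(=O)[C@@H](N)[CH2:1])[C@@H](C)O.COC(=O)[CH:9]=[CH2:7]>>COC(=O)[C@@H](NC(=O)[C@@H](N)[CH2:1][CH2:7][CH:9]C(=O)OC)[C@@H](C)O`? On the left, the substrate has C1 as a methylene end, drawn as a radical carbon and bonded to the carbon that bears the amino group and the amide carbonyl. The methyl acrylate brings a double bond between C7, a terminal methylene, and C9, which bears the ester group. Reading across the arrow, C1-C7 forms and C7-C9 becomes a single bond; no bond breaks. On the right, C9 is the radical carbon, with the ester group on it. In kind, the step is an attack of a carbon radical on an alkene with an acceptor group.

Two geometric questions come next. How long is the forming bond at the saddle point, and how long is the double bond there? The optimised structure shows C1-C7 at 2.34 Å in the transition structure, beside C7-C9 of length 1.35 Å at the saddle. The same alkene bond shows C7-C9 of length 1.33 Å at the reactant end of the path and C7-C9 measuring 1.48 Å at the product end of the path. The new bond, for its part, appears with a C1-C7 separation of 1.55 Å at the path's end.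

What remains is the energy: how high is the climb, and where does the step finish? Both energies and geometries were computed with OrbMol v2 (a neural network potential). Gas-phase electronic energy is meant, measured from the two partners' complex. The step faces a 4.5 kcal/mol barrier. It closes with a -29.3 kcal/mol reaction energy between the two end minima. The barrier counts from one arrangement and conformer of the partners, and a lower one is not ruled out. The potential was fitted to ωB97M-V/def2-TZVPD.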